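Which bonds have to be made and broken, and between which named atoms, in `[H]/N=[C:7](/C)[N:6](N)N.C[CH2:5]C>>[H]/N=[C:7](/C)[CH:5](C)C.N[NH:6]N`? This step is classed by the bonds that change in it: a carbon-carbon bond forms, a hydrogen-nitrogen bond forms, a carbon-hydrogen bond breaks and a carbon-nitrogen bond breaks; the other members are steps that start from two molecules, taken from a public data set and computed anew, that share this pattern. Of a structure only the changing bonds, and which of them have an atom in common, decide on membership; 10 non-hydrogen atoms is the largest member's size.

What are the two molecules? The first is built on C7, which carries a methyl group, a doubly bonded nitrogen with one hydrogen on it, and N6. N6 is the middle atom of a chain of three nitrogens: beside C7 it bears two amino groups and no hydrogen. The second molecule is propane. C5 is its middle carbon, with two methyl groups and two hydrogens, one of which is H5.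

Which atoms change partners? C5-H5 breaks and N6-C7 breaks. C5-C7 forms, joining the middle carbon of propane to C7, and H5-N6 forms, placing H5 on the nitrogen that has parted from C7.

What do the reacting atoms make at the saddle point? There C5, H5, N6 and C7 form a ring of four atoms.

What is new in the products? One product has an isopropyl group on C7, with C5 as the carbon that bears one hydrogen. The other is triazane, in which N6 bears the former H5 and two amino groups.

The two barriers told here count from the separated molecules; in this class two molecules meet at the saddle point; all at B3LYP-D3(BJ)/def2-SVP in the gas phase, the geometries and harmonic frequencies too. The zero-point energy is the vibrational energy left at absolute zero; the saddle point's share less the starting point's is added to the electronic barrier. With zero-point energy the barrier of this step reads 78.0 kcal/mol, in electronic energy 80.0 kcal/mol: they differ by the correction, -2.0 kcal/mol.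

130 steps of the class are counted: their median correction is -1.6 kcal/mol, and four of five run from -2.6 kcal/mol to -0.4 kcal/mol; this step's correction lies inside that range. A margin of 1.2 kcal/mol around the electronic barrier less 1.6 kcal/mol took in at least four in five of these steps: keep it for a further step. For this step the median correction gives 78.4 kcal/mol, the computed barrier 78.0 kcal/mol: a gap of 0.4 kcal/mol, inside the margin.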